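In the reaction `CO/[C:5]([CH:9]=[CH2:2])=[CH:1]/[CH:7]=[CH:8]\[CH3:11]>>CO[C:5](=[CH:9]/[CH3:2])/[CH:1]=[CH:7]\[CH:8]=[CH2:11]`, the groups at the reacting atoms can be read straight off the drawing: C11 is the carbon of a methyl group and bears H11, C2 is the methylene end of a vinyl group, and a methoxy group stands on C5, the carbon that carries this vinyl group.

The step drawn here, read from left to right, is a [1,7]-sigmatropic hydrogen shift.

The reactant is an open chain of seven carbons, joined in the sequence C2, C9, C5, C1, C7, C8, C11, and it contains no ring. Three double bonds alternate with single bonds along this chain: C9-C2, C1-C5 and C8-C7 are double as drawn, while C5-C9, C7-C1 and C11-C8 are single. C11, at one end of the chain, carries three hydrogens, and H11 is one of them. C2, at the other end, carries two. C9, C1, C7 and C8 each bear one hydrogen and no further substituent. C5 bears no hydrogen; its substituent is the methoxy group, attached through oxygen, and the bond from C5 to that oxygen stands outside the set of bonds that change.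

Two bonds to hydrogen are involved in the step: the H11-C11 bond breaks, and the H11-C2 bond forms. The six bonds of the chain all change their drawn order. C9-C2, C1-C5 and C8-C7 each drop to a single bond, and C5-C9, C7-C1 and C11-C8 each rise to a double bond. What is new in the product is a methyl group at C2, which now bears the former H11, a methylene end at C11, and a double bond from the methoxy-bearing C5 to C9.

Both barriers count from the reactant at its lowest located minimum, at B3LYP-D3(BJ)/def2-SVP in the gas phase, with geometries and harmonic frequencies of that level; in this class one molecule passes through the saddle point. Vibrations keep half a quantum each even at absolute zero: the zero-point energy; its change on the way to the saddle point goes into the barrier. In electronic energy 25.4 kcal/mol, with zero-point energy 22.9 kcal/mol: this reaction's correction comes to -2.5 kcal/mol. 333 reactions of the class are counted: their median correction is -2.6 kcal/mol, and four of five run from -3.0 kcal/mol to -2.2 kcal/mol. What to try on a further reaction of the class: take off 2.6 kcal/mol, allow a margin of 0.4 kcal/mol; at least four cases in five stayed inside that. Here: 25.4 kcal/mol less 2.6 kcal/mol leaves 22.8 kcal/mol, against 22.9 kcal/mol computed: 0.1 kcal/mol apart, inside the margin.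

How often such an estimate holds was counted on some computed cases of the class; for further cases it may hold less often.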